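`C[N:6]=[N+:5]=[N-:2].C[C:4](C)=[CH:7]C1CCC1`

I look at the groups first. N6 carries a methyl group. N2 is the bare end of the nitrogen chain, with N5 between the two. C4 carries two methyl groups. C7 carries one hydrogen and a cyclobutyl ring.

Now the step as drawn: `C[N:6]=[N+:5]=[N-:2].C[C:4](C)=[CH:7]C1CCC1>>C[N:6]1[N:5]=[N:2][C:4](C)(C)[C@H:7]1C1CCC1`

As drawn, from left to right, this step is a 1,3-dipolar cycloaddition of an azide to an alkene.

I count the changes. Two bonds form: N6-C7 and N2-C4. C7-C4 drops to a single bond. N6-N5 drops to a single bond. The product holds a ring of five atoms.

How hard should this be? The forecaster judged the alkene a sluggish partner with no strong electronic bias. It thought the methyl group on N6 would add little. It reasoned that the groups on C4 and C7 should raise the barrier over that of a simple terminal alkene. How much energy should the step release? The forecaster reasoned that swapping the alkene's pi bond and the azide's pi system for two new bonds should release energy. It expected the groups on the new ring to trim that release.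

I need terms before I need numbers. So I fix them: unless the sentence names something else, read every energy as electronic energy at ωB97M-V/def2-TZVP on geometries from B3LYP-D3(BJ)/def2-SVP in the gas phase and every barrier as measured from the separated molecules.

I start from bare electronic energy. The calculation gives a 20.7 kcal/mol barrier at ωB97M-V/def2-TZVP//B3LYP-D3(BJ)/def2-SVP in the gas phase, in electronic energy, above the separated molecules. On the height of this saddle point, the blind forecast of 26.0 kcal/mol for the barrier in electronic energy above the separated molecules at ωB97M-V/def2-TZVP//B3LYP-D3(BJ)/def2-SVP in the gas phase came out 5.3 kcal/mol too high.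

I keep the same saddle point and change the kind of energy. Next comes a 21.7 kcal/mol barrier at ωB97M-V/def2-TZVP//B3LYP-D3(BJ)/def2-SVP in the gas phase, in electronic energy with zero-point energy, above the separated molecules.

The enthalpy of activation is the heat content of the saddle point minus that of the starting molecules, with zero-point and thermal energy included. I write down a 21.1 kcal/mol barrier at ωB97M-V/def2-TZVP//B3LYP-D3(BJ)/def2-SVP in the gas phase, in enthalpy, above the separated molecules.

Then comes a 34.8 kcal/mol barrier at ωB97M-V/def2-TZVP//B3LYP-D3(BJ)/def2-SVP in the gas phase, in free energy (harmonic, 1 atm), above the separated molecules. The treatment of the low modes is the next choice, and it brings a 35.1 kcal/mol barrier at ωB97M-V/def2-TZVP//B3LYP-D3(BJ)/def2-SVP in the gas phase, in free energy (low modes after Grimme, 1 atm), above the separated molecules. The standard state is the final choice, and with it I settle on a 33.2 kcal/mol barrier at ωB97M-V/def2-TZVP//B3LYP-D3(BJ)/def2-SVP in the gas phase, in free energy (low modes after Grimme, 1 M), above the separated molecules.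

Now the zero of the count. The two partners can start apart, or they can start from the complex they form. I move the zero and get a 24.5 kcal/mol barrier at ωB97M-V/def2-TZVP//B3LYP-D3(BJ)/def2-SVP in the gas phase, in electronic energy, above the complex of the two partners.

Counted from the complex of the two partners the barrier in electronic energy at B3LYP-D3(BJ)/def2-SVP in the gas phase is 5.1 kcal/mol higher than counted from the separated molecules. One caution: in a basis of this size each partner borrows the other's basis functions once the two are close, which lowers the complex and the transition state by a few kcal/mol against the separated molecules (basis-set superposition).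

Where does the step lead? I turn to the product.

The smaller basis gives a reaction energy of -23.8 kcal/mol at B3LYP-D3(BJ)/def2-SVP in the gas phase, in electronic energy, between the minima at the two ends of the path.

The path ends at a reaction energy of -29.1 kcal/mol at ωB97M-V/def2-TZVP//B3LYP-D3(BJ)/def2-SVP in the gas phase, in electronic energy, between the minima at the two ends of the path.

The full step comes to a reaction energy of -34.7 kcal/mol at ωB97M-V/def2-TZVP//B3LYP-D3(BJ)/def2-SVP in the gas phase, in electronic energy, between the separate, relaxed molecules of the two sides.

The blind forecast of -24.0 kcal/mol for the reaction energy in electronic energy between the separate, relaxed molecules of the two sides at ωB97M-V/def2-TZVP//B3LYP-D3(BJ)/def2-SVP in the gas phase came out 10.7 kcal/mol too high.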